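Visible to the forecaster were the structures of one step and the list of the bonds that change; hidden from it was every number of the calculation. The step as drawn is `CC(=O)c1ccc([C:3]#[C:1][CH2:6][O:2][S:5]C)cc1>>CC(=O)c1ccc([C:3]([S@@:5](C)=[O:2])=[C:1]=[CH2:6])cc1`. In the reactant a benzene ring bears an acetyl group and, para to it, the alkyne carbon C3. C3 is triple-bonded to C1, C1 is bonded to the methylene carbon C6, C6 is bonded to O2, O2 is bonded to S5, and S5 carries a methyl group. In the product S5 is bonded to C3, to O2 and to that methyl group, and the atoms C3, C1 and C6 make up the allene. C3-S5 forms and C6-O2 breaks. C1-C6 rises to a double bond, O2-S5 rises to a double bond, and the triple bond C3-C1 stands as a double bond in the product. The five atoms C3, C1, C6, O2 and S5 form the ring of the transition state.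

As drawn, from left to right, this step is a [2,3]-sigmatropic rearrangement of a propargylic sulfenate to an allenyl sulfoxide.

The forecaster expected the aryl ring with its para acetyl group to draw electron density from the alkyne. That pull, the forecaster reasoned, should assist the sulfur in its attack on C3 and also stabilize negative character developing at that carbon, but this mistakes the polarity: an acceptor on C3 makes C1 the electrophilic carbon, and attack on C3 pushes the π electrons toward C1. On that mistaken premise, a barrier somewhat below that of a plain alkyl-substituted system was expected. Against this, the sulfur would have to approach a linear alkyne carbon that would need to bend. The forecaster reasoned that the carbon-oxygen bond would need a good stretch before the new carbon-sulfur interaction could pay anything back. The forming C3-S5 contact should still be long at the transition state, because sulfur would be a large partner and the bond would only be beginning. The breaking C6-O2 bond was expected to be clearly stretched by then. The forecaster judged that bond making and bond breaking would run roughly in step, so the transition state should be central.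

The calculation now takes up these questions in turn. Energies are given in electronic energy at ωB97M-V/def2-TZVP//B3LYP-D3(BJ)/def2-SVP in the gas phase, unless something else is named, and a barrier is counted from the minimum at the reactant end of the path. The energy balance of the step stands at a reaction energy in electronic energy between the minima at the two ends of the path at ωB97M-V/def2-TZVP//B3LYP-D3(BJ)/def2-SVP in the gas phase that comes to -1.9 kcal/mol. For the climb to the saddle point, with the saddle point and the minima on both sides kept as optimised at B3LYP-D3(BJ)/def2-SVP, the barrier in electronic energy above the minimum at the reactant end of the path in the gas phase comes to 21.2 kcal/mol at B3LYP-D3(BJ)/def2-SVP, 26.6 kcal/mol at M06-2X/6-311+G(d,p), 21.5 kcal/mol at PBE0-D3(BJ)/def2-SVP, 16.2 kcal/mol at PBE0-D3(BJ)/def2-TZVP and 21.6 kcal/mol at ωB97M-V/def2-TZVP. The blind forecast of 17.5 kcal/mol for the barrier in electronic energy above the minimum at the reactant end of the path at ωB97M-V/def2-TZVP//B3LYP-D3(BJ)/def2-SVP in the gas phase was 4.1 kcal/mol too low.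

The geometry of that saddle point speaks to the two lengths. The new bond to sulfur ends the path with a C3-S5 distance of 1.87 Å at the product end of the path. The optimised saddle point has a C3-S5 distance of 2.27 Å at the transition state. The forecast of 2.35 Å for C3-S5 was 0.08 Å too long, which counts as a hit. On the other side of the ring, the path begins with a C6-O2 distance of 1.43 Å at the reactant end of the path, and the saddle point has a C6-O2 distance of 1.87 Å at the transition state. The forecast of 1.95 Å for C6-O2 was 0.08 Å too long, which counts as a hit.

The motion that carries the molecule over the saddle point comes next, with a single imaginary frequency of 323i cm-1. C6-O2 makes up 84% of the stretching of the two forming and breaking bonds in the imaginary mode, and C3-S5 makes up 16% of the stretching of the two forming and breaking bonds in the imaginary mode. Along the path the bonds change in one stage, and along the path C3-S5 and C6-O2 change together.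

The remaining question is how far the bonds have come. By bond order is meant the Wiberg bond order in the IAO basis, by charge the IAO charge, at B3LYP-D3(BJ)/def2-SVP. The sulfur atom sets S5 with a charge of 0.33 e at the reactant end of the path beside S5 with a charge of 0.70 e at the transition state. The oxygen atom shows O2 with a charge of -0.49 e at the reactant end of the path beside O2 with a charge of -0.65 e at the transition state. The two bonds that form and break have a bond order of 0.42 for C3-S5 and a bond order of 0.49 for C6-O2. The other three bonds of the ring come to a bond order of 1.42 for C1-C6, a bond order of 1.12 for O2-S5 and a bond order of 2.20 for C3-C1. C3-S5 has made 54% of its change in bond order, and C6-O2 has made 49% of its change in bond order. The two forming and breaking bonds have made 52% of their change in bond order on average; the blind forecast that the transition state would be central holds: this is a central transition state.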